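How high is the barrier of this step, when one saddle point can be quoted as several different numbers?

Let us take it patiently and begin with the drawing: `CC[N+:8](=[CH2:4])[O-:3].C[C:5](C)=[CH:1]C(=O)C(F)(F)F>>CC[N:8]1[CH2:4][C@@H:1](C(=O)C(F)(F)F)[C:5](C)(C)[O:3]1`. On the left, N8 carries an ethyl group and a formal positive charge. O3 sits on N8 as the negative end, and C4 is a methylene end. In the other partner, C5 bears two methyl groups, while C1 bears one hydrogen and the trifluoroacetyl group. The new bonds are C4-C1 and O3-C5, and C1-C5 and C4-N8 each drop to a single bond. The product ring holds five atoms: N8, C4, C1, C5 and O3.

The step drawn here, read from left to right, is a 1,3-dipolar cycloaddition of a nitrone to an alkene.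

The transition state is exo, with the trifluoroacetyl carbonyl group s-cis to the reacting C1-C5 double bond.

The forecaster reasoned from the structures alone that the trifluoroacetyl group should lower the alkene orbitals and give a good electronic match. It also expected some cost at C5, a carbon that would become fully substituted. The forecaster judged a methylene nitrone to be somewhat less nucleophilic than a substituted one. For the reaction energy, the forecaster reasoned that turning two pi bonds into two sigma bonds should be strongly downhill. It expected the new quaternary centre and the lost conjugation of the carbonyl group to trim that gain.

Now the energies, starting with the convention: unless something else is named, an energy here is an electronic energy at ωB97M-V/def2-TZVP on geometries from B3LYP-D3(BJ)/def2-SVP in the gas phase and a barrier is counted from the separated molecules. The calculation places the saddle point at a barrier of 5.8 kcal/mol at ωB97M-V/def2-TZVP//B3LYP-D3(BJ)/def2-SVP in the gas phase, in electronic energy, above the separated molecules.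

The blind forecast of 13.5 kcal/mol for the barrier in electronic energy above the separated molecules at ωB97M-V/def2-TZVP//B3LYP-D3(BJ)/def2-SVP in the gas phase turned out 7.7 kcal/mol too high.

Next we walk through the kinds of energy. Zero-point energy is the vibrational energy that a molecule keeps even in its lowest state. With that term comes a barrier of 7.4 kcal/mol at ωB97M-V/def2-TZVP//B3LYP-D3(BJ)/def2-SVP in the gas phase, in electronic energy with zero-point energy, above the separated molecules. Enthalpy follows, with a barrier of 6.7 kcal/mol at ωB97M-V/def2-TZVP//B3LYP-D3(BJ)/def2-SVP in the gas phase, in enthalpy, above the separated molecules. Free energy brings a barrier of 20.9 kcal/mol at ωB97M-V/def2-TZVP//B3LYP-D3(BJ)/def2-SVP in the gas phase, in free energy (harmonic, 1 atm), above the separated molecules. The low-mode treatment yields a barrier of 21.5 kcal/mol at ωB97M-V/def2-TZVP//B3LYP-D3(BJ)/def2-SVP in the gas phase, in free energy (low modes after Grimme, 1 atm), above the separated molecules. The standard state comes at the end of this walk, and here we reach a barrier of 19.0 kcal/mol at ωB97M-V/def2-TZVP//B3LYP-D3(BJ)/def2-SVP in the gas phase, in free energy (harmonic, 1 M), above the separated molecules. Its partner with the low modes treated is a barrier of 19.7 kcal/mol at ωB97M-V/def2-TZVP//B3LYP-D3(BJ)/def2-SVP in the gas phase, in free energy (low modes after Grimme, 1 M), above the separated molecules.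

A second start for the count puts the saddle point at a barrier of 13.2 kcal/mol at ωB97M-V/def2-TZVP//B3LYP-D3(BJ)/def2-SVP in the gas phase, in electronic energy, above the complex of the two partners. The same start in free energy leads to a barrier of 15.7 kcal/mol at ωB97M-V/def2-TZVP//B3LYP-D3(BJ)/def2-SVP in the gas phase, in free energy (low modes after Grimme, 1 M), above the complex of the two partners. Counted from the complex of the two partners the barrier in electronic energy at B3LYP-D3(BJ)/def2-SVP in the gas phase is 10.6 kcal/mol higher than counted from the separated molecules. Keep basis-set superposition in mind: with a double-zeta basis, partners that sit close use each other's basis functions, so the complex and the saddle point both come out a few kcal/mol too low relative to the separated molecules.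

That leaves the question of where the step leads. The path spans a reaction energy of -23.6 kcal/mol at ωB97M-V/def2-TZVP//B3LYP-D3(BJ)/def2-SVP in the gas phase, in electronic energy, between the minima at the two ends of the path. The smaller basis shows a reaction energy of -16.1 kcal/mol at B3LYP-D3(BJ)/def2-SVP in the gas phase, in electronic energy, between the minima at the two ends of the path. The free molecules show a reaction energy of -32.6 kcal/mol at ωB97M-V/def2-TZVP//B3LYP-D3(BJ)/def2-SVP in the gas phase, in electronic energy, between the separate, relaxed molecules of the two sides.

The blind forecast of -27.0 kcal/mol for the reaction energy in electronic energy between the separate, relaxed molecules of the two sides at ωB97M-V/def2-TZVP//B3LYP-D3(BJ)/def2-SVP in the gas phase turned out 5.6 kcal/mol too high.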